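Start with the two alcohols as drawn, `N#C[C@H:8]([C:3]#[CH:7])[CH2:4][OH:5]` and `C[C@H:8]([C:3]#[CH:7])[CH2:4][OH:5]`. Each has a terminal alkyne, C3 and C7, hanging on C8, and a hydroxymethyl arm, C4 with O5 and H5, on the same carbon. The one thing that differs is the remaining group on C8: a cyano group in one member, a methyl group in the other. That group sits directly on a reacting atom, the carbon that gives up its link to C4.

The products, `[CH2:7]=[C:3]=[CH:8]C#N` or `[CH2:7]=[C:3]=[CH:8]C` plus `[CH2:4]=[O:5]`, tell which bonds must change. C7-H5 forms. O5-H5 breaks. C4-C8 breaks. The six atoms involved, C7, C3, C8, C4, O5 and H5, close a ring at the transition state, and the hydrogen passes across it from oxygen to the alkyne end.

What does the swap on C8 do to the height of the climb? How does each of the three bonds look at the top in each member? Where does the step end in energy?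

A word on conventions before any energy: unless something else is named, an energy here is an electronic energy at ωB97M-V/def2-TZVP on geometries from B3LYP-D3(BJ)/def2-SVP in the gas phase, and a barrier is counted from the minimum at the reactant end of the path. By the calculation, going from the methyl member to the cyano member lowers the barrier in electronic energy above the minimum at the reactant end of the path at ωB97M-V/def2-TZVP//B3LYP-D3(BJ)/def2-SVP in the gas phase by 2.5 kcal/mol, from 46.1 kcal/mol to 43.6 kcal/mol.

Now the transition states, bond by bond. The changed group stands on C8. The carbon-carbon bond from C8 to C4 is the one to ask about at the start. The calculation finds that C8-C4 at the transition state of the methyl member, 2.07 Å, is shorter than C4-C8 at the transition state of the cyano member, 2.20 Å. To judge how far a bond has come, a yardstick is needed: bond orders are Wiberg bond orders in the IAO basis, at B3LYP-D3(BJ)/def2-SVP. On that yardstick, the share of its change in bond order that C4-C8 has made at the transition state of the cyano member, 60%, is larger than the share of its change in bond order that C8-C4 has made at the transition state of the methyl member, 53%.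

Next comes the hydrogen, and where it sits between O5 and C7. On the oxygen side the calculation finds that O5-H5 at the transition state of the cyano member, 1.21 Å, is shorter than that bond at the transition state of the methyl member, 1.26 Å. In terms of bond order, O5-H5 has covered 47% of the way to its product bond order at the transition state of the cyano member, while O5-H5 has covered 52% of the way to its product bond order at the transition state of the methyl member. On the carbon side, the share of its change in bond order that C7-H5 has made at the transition state of the methyl member, 47%, is larger than that at the transition state of the cyano member, 41%.

How evenly do the bonds change within one member? The calculation says that at the transition state of the methyl member, C8-C4 and O5-H5 are about equally far along, and that at the transition state of the methyl member, O5-H5 and C7-H5 are about equally far along. As for the place of the saddle point along the path, the transition state is central in both members.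

Where does the step end? According to the calculation, the reaction energy in electronic energy between the minima at the two ends of the path at ωB97M-V/def2-TZVP//B3LYP-D3(BJ)/def2-SVP in the gas phase for the cyano member, 10.0 kcal/mol, is lower than that for the methyl member, 14.8 kcal/mol.

That leaves the hydrogen's new contact with the alkyne end. How long is the C7-H5 distance at the transition state in the member with the lower barrier?

In this pair the lower barrier in electronic energy above the minimum at the reactant end of the path at ωB97M-V/def2-TZVP//B3LYP-D3(BJ)/def2-SVP in the gas phase goes with the longer C7-H5 distance at the transition state.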